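Look at what is drawn before anything else. The alkene partner is `N#C[C:5]1=[CH:1]CCC1=O`, a five-membered ring holding a ketone. C5 carries the cyano group and is bonded to the ketone carbon; C1 carries a hydrogen and is bonded to a ring methylene. The other partner is `FC(F)(F)[C:6](=[O:3])[O:8][OH:2]`, a peracid with a trifluoromethyl group on C6. In it O2 is the end oxygen of the peroxide, bonded to H2 and to O8, and O3 is the carbonyl oxygen on C6.

Which bonds have to change? C5-O2 forms and C1-O2 forms, which closes the three-membered ring of `N#C[C@:5]12C(=O)CC[C@H:1]1[O:2]2`. O2-O8 breaks and O2-H2 breaks, while H2-O3 forms, and what remains of the peracid is the acid `FC(F)(F)[C:6]([OH:3])=[O:8]`.

What would you say from the structures alone? A forecaster who saw no number tried it. The forecaster reasoned that the cyano group and the ketone pull electron density out of the double bond that O2 needs to attack. It reasoned that the trifluoromethyl group makes that oxygen strongly electrophilic and compensates in part. On balance the forecaster expected a barrier above that of a simple alkene with the same peracid. The forecaster pictured O2 engaging both carbons while the peroxide bond stretches, and it thought that the proton would stay on O2 through the transition state. The proton was expected to cross to O3 only afterwards, so C5-O2 should change before O2-H2. The forecaster concluded that the path would run in two stages, oxygen transfer and then proton relay. The forecaster judged the carbon-oxygen bond making to be advanced with the proton unmoved, so it guessed a central transition state.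

Now follow the path. Two conventions come beforehand: bond orders are Wiberg bond orders in the IAO basis, and barriers are counted from the complex of the two partners; unless something else is named they are given in electronic energy, in the gas phase, at B3LYP-D3(BJ)/def2-SVP.

Where does the transition state lie? Keep your eye on O2 and its four neighbours at the top of the profile: 36% into the stretch of the path in which the bonds change, the electronic energy at B3LYP-D3(BJ)/def2-SVP in the gas phase stands at 22.8 kcal/mol above the complex of the two partners; C5-O2 is 2.24 Å long (bond order 0.22), C1-O2 is 1.88 Å long (0.41), H2-O3 is 1.70 Å long (0.13), O2-H2 is 1.01 Å long (0.73), O2-O8 is 1.81 Å long (0.52). The climb to this point is a 22.8 kcal/mol barrier in electronic energy above the complex of the two partners at B3LYP-D3(BJ)/def2-SVP in the gas phase. On the same geometries the second method returns a 33.0 kcal/mol barrier in electronic energy above the complex of the two partners at ωB97M-V/def2-TZVP//B3LYP-D3(BJ)/def2-SVP in the gas phase. On the height, the blind forecast of 22.0 kcal/mol for the barrier in electronic energy above the complex of the two partners at B3LYP-D3(BJ)/def2-SVP in the gas phase was 0.8 kcal/mol too low, which counts as a hit. The blind forecast that the transition state would be central does not hold: judged by how far the bond changes have come, the transition state is early.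

Do the bonds change all at once? Take the two carbon-oxygen bonds: along the path C5-O2 lags behind C1-O2. For the peroxide bond and its partner at C1, along the path O2-O8 and C1-O2 change together. And the proton? In the calculation along the path O2-O8 changes before O2-H2, and along the path H2-O3 and O2-H2 change together. As to the sequence the forecaster named, the blind forecast that C5-O2 would change before O2-H2 along the path gets no firm call: the numbers point both ways, with C5-O2 ahead at the transition state, where the proton has barely moved, but still long at the product end, where the proton has already crossed. Concerning the shape of the path, the forecast that the path would run in two stages does not hold: along the path the bonds change in one stage.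

Now go to the product end and ask where H2 stands and what is left between O2 and O8: 99% into the stretch of the path in which the bonds change, the electronic energy at B3LYP-D3(BJ)/def2-SVP in the gas phase stands at 18.4 kcal/mol below the complex of the two partners; C5-O2 is 1.74 Å long (bond order 0.71), C1-O2 is 1.41 Å long (0.94), H2-O3 is 1.00 Å long (0.71), O2-H2 is 1.64 Å long (0.14), O2-O8 is 2.32 Å long (0.04).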